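Question: what barrier does this one saddle point carry at each level of theory applied to it, and what reaction energy goes with each?

The bonds to be made and broken can be read off `Cl[C:5]1=[CH:9][CH:3]=[CH:2]C1.COC(=O)C[CH:8]=[O:6]>>COC(=O)C[C@H:8]1[C@:5]2(Cl)C[C@@H:2]([CH:3]=[CH:9]2)[O:6]1`. C5-C8 and C2-O6 form. C8-O6 drops to a single bond, as do C5-C9 and C3-C2, and C9-C3 rises to a double bond. The chlorinated reactant has a ring of five atoms, closed by a methylene carbon between C2 and C5, and C5 bears the chlorine. In the other reactant, C8 is the aldehyde carbon and O6 its oxygen, and a methylene group links C8 to the ester group. The new bonds tie the two molecules into a bicyclic product, and the chain with the ester group stays on C8. As drawn, from left to right, this step is a hetero-Diels-Alder reaction of a diene with a heterodienophile.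

The saddle point is endo in shape, and in it the reacting atoms form a ring of six atoms. This saddle point and the minima on both sides were optimised at B3LYP-D3(BJ)/def2-SVP, and every other level is a single point on those geometries. Two things are open. How far does the barrier at each other level stand from the barrier at the geometry's own level? And how high is it then? The level is B3LYP-D3(BJ)/def2-SVP in the gas phase, the energies are given in electronic energy and a barrier is counted from the separated molecules, unless something else is named.

Keep the basis set and change the functional: with B3LYP-D3(BJ)/def2-SVP as the reference, B3LYP/def2-SVP//B3LYP-D3(BJ)/def2-SVP gives a barrier, counted from the separated molecules, that is 10.4 kcal/mol higher, in electronic energy in the gas phase. Keep that functional's dispersion term and change the basis set: with B3LYP-D3(BJ)/def2-SVP as the reference, B3LYP-D3(BJ)/def2-TZVP//B3LYP-D3(BJ)/def2-SVP gives a barrier, counted from the separated molecules, that is 5.5 kcal/mol higher, in electronic energy in the gas phase. Now take another functional with another basis set: with B3LYP-D3(BJ)/def2-SVP as the reference, M06-2X/6-311+G(d,p)//B3LYP-D3(BJ)/def2-SVP gives a barrier, counted from the separated molecules, that is 3.4 kcal/mol higher, in electronic energy in the gas phase. A further functional with a further basis set remains: with B3LYP-D3(BJ)/def2-SVP as the reference, ωB97M-V/def2-TZVP//B3LYP-D3(BJ)/def2-SVP gives a barrier, counted from the separated molecules, that is 4.7 kcal/mol higher, in electronic energy in the gas phase.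

So what are the barriers themselves, level by level? In the calculation, the barrier in electronic energy above the separated molecules in the gas phase, always with the saddle point and the minima on both sides as optimised at B3LYP-D3(BJ)/def2-SVP, comes to 12.5 kcal/mol at B3LYP-D3(BJ)/def2-SVP, 22.9 kcal/mol at B3LYP/def2-SVP, 18.0 kcal/mol at B3LYP-D3(BJ)/def2-TZVP, 15.9 kcal/mol at M06-2X/6-311+G(d,p) and 17.2 kcal/mol at ωB97M-V/def2-TZVP.

Now the two sides of the step, the reactants and the bicyclic product. The calculation assigns the step a -12.6 kcal/mol reaction energy at B3LYP-D3(BJ)/def2-SVP in the gas phase, in electronic energy, between the separate, relaxed molecules of the two sides. Beside it stands a -2.9 kcal/mol reaction energy at B3LYP/def2-SVP//B3LYP-D3(BJ)/def2-SVP in the gas phase, in electronic energy, between the separate, relaxed molecules of the two sides. Next comes a -5.2 kcal/mol reaction energy at B3LYP-D3(BJ)/def2-TZVP//B3LYP-D3(BJ)/def2-SVP in the gas phase, in electronic energy, between the separate, relaxed molecules of the two sides. Then comes a -15.0 kcal/mol reaction energy at M06-2X/6-311+G(d,p)//B3LYP-D3(BJ)/def2-SVP in the gas phase, in electronic energy, between the separate, relaxed molecules of the two sides. The remaining entry is a -14.3 kcal/mol reaction energy at ωB97M-V/def2-TZVP//B3LYP-D3(BJ)/def2-SVP in the gas phase, in electronic energy, between the separate, relaxed molecules of the two sides.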